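Which bonds have to be made and broken in `C[CH:5]([NH:8][CH2:3]N)[CH2:2]O>>C[CH-:5]/[NH+:8]=[CH:3]\N.O[CH3:2]`, and what does the barrier of that step come to?

A carbon-hydrogen bond forms, a carbon-carbon bond breaks, a carbon-hydrogen bond breaks and a carbon-nitrogen single bond becomes a double bond: this pattern the step shares with the other members of its class, steps that start from one molecule, all from two public data sets, all recomputed at one level. Membership goes by the changing bonds and by which of them share an atom, not by what else the molecule bears; the largest member has 10 non-hydrogen atoms.

Take the bonds by their labels: C2-H3 forms, C5-C2 breaks, C3-H3 breaks, and C3-N8 rises to a double bond. The reactant `C[CH:5]([CH2:2]O)[NH:8][CH2:3]N` is one open-chain molecule. C5 bears a methyl group, one hydrogen, C2 and N8. C2 is a methylene carbon carrying a hydroxyl group. N8 bears one hydrogen and links C5 to C3. C3 bears H3, a second hydrogen and a terminal amino group. H3 is bound to C3 in the reactant and to C2 in the product methanol, `[CH3:2]O`, whose carbon C2 now bears three hydrogens and the hydroxyl group. The other product `C[CH-:5]/[NH+:8]=[CH:3]\N` carries the new double bond: C3 now bears one hydrogen and the amino group, N8 one hydrogen and a formal positive charge, and C5 the methyl group, one hydrogen and a formal negative charge. The two formal charges cancel, and this product is neutral as drawn. At the saddle point the reacting atoms H3, C2, C5, N8 and C3 form a ring of five atoms.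

Measured from the minimum at the reactant end of the path, the two barriers share one level, B3LYP-D3(BJ)/def2-SVP, which also gave geometries and harmonic frequencies; the gas counts as ideal, 1 atm, 298.15 K; in this class one molecule passes through the saddle point. From electronic to Gibbs free energy a barrier adds three changes: zero-point energy, thermal enthalpy, and entropy times minus the temperature. This step has an electronic barrier of 81.3 kcal/mol; in free energy it stands at 75.2 kcal/mol: a correction of -6.1 kcal/mol. -0.7 kcal/mol is the entropy term by itself: translation and nearly all rotation of the single molecule carry through to the saddle point unchanged. -6.3 kcal/mol is the median correction over 69 of the class's steps, and -7.3 kcal/mol to -4.1 kcal/mol holds four in five of them; the step told here lies inside that range. For a further step of the class: its electronic barrier less 6.3 kcal/mol, margin 2.2 kcal/mol: enough in at least four of five counted steps. Here: 81.3 kcal/mol less 6.3 kcal/mol leaves 75.0 kcal/mol, against 75.2 kcal/mol computed: 0.2 kcal/mol apart, inside the margin. B3LYP-D3(BJ)/def2-SVP puts this step's electronic barrier too low: on the same geometries ωB97M-V/def2-TZVP gives 89.5 kcal/mol.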